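The reactant `ClC(Cl)(Cl)[C:2]([O:5][C@H:9](c1ccc(Br)cc1)[CH:4]=[CH2:1])=[NH:3]` has its trichloromethyl group on C2, and C2 also carries N3 through a double bond and O5 through a single bond. N3 bears one hydrogen beside its link to C2. O5 joins C2 to C9, a stereocentre as drawn, whose other substituents are one hydrogen, C4 and a phenyl ring with bromine para to the point of attachment. C4 bears one hydrogen and is double-bonded to C1, a terminal methylene carbon. The product is `ClC(Cl)(Cl)[C:2](=[O:5])[NH:3][CH2:1]/[CH:4]=[CH:9]/c1ccc(Br)cc1`. As drawn, from left to right, this step is a [3,3]-sigmatropic rearrangement of an allylic imidate to an amide (the Overman type).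

In the reactant, N3 and C1 stand at the two ends of a chain, N3, C2, O5, C9, C4, C1, with four atoms between them. The N3-C1 bond forms and the O5-C9 bond breaks. Of the other four bonds of the chain, C2-O5 rises to a double bond, N3-C2 drops to a single bond, C9-C4 rises to a double bond and C4-C1 drops to a single bond. At the saddle point these six atoms form a ring, in the shape of a chair. The trichloromethyl group stays on C2 and the bromophenyl group stays on C9; the bonds to these groups are absent from the list of changes. New in the product is an amide: C2 carries O5 as its carbonyl oxygen, and N3 bears C1 as well as C2 and its hydrogen. C9 is an alkene carbon there, its double bond to C4 drawn trans, and the stereocentre of the reactant is gone.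

Gas phase, electronic energies, barriers from the reactant at its lowest located minimum; the geometries come from B3LYP-D3(BJ)/def2-SVP. From M06-2X/def2-TZVP to ωB97M-V/def2-TZVP this step's barrier goes from 34.0 kcal/mol to 32.5 kcal/mol: by -1.5 kcal/mol. Its class, 122 steps computed alike, has a median of -2.0 kcal/mol for that change, with eight of ten from -3.0 kcal/mol to -1.3 kcal/mol: this step lies inside that span. For a next step of this class computed alike: add the class's median to the barrier at M06-2X/def2-TZVP and allow for 1.0 kcal/mol: in eight of ten or more of these steps the sum lay that near the barrier at ωB97M-V/def2-TZVP. For this step too the sum came within the allowance: 32.0 kcal/mol, 0.5 kcal/mol from its barrier at ωB97M-V/def2-TZVP; without the median added the miss is 1.5 kcal/mol; this step is one of the 122 steps counted.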